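The ring in which the bonds change has six atoms, and the drawn reaction names them: `Cl[C:4]1=[CH:6]C[CH:8]=[CH:7]1.C/[N:3]=[CH:5]/c1cccc(Cl)c1>>C[N:3]1[C@H:6]2C[C@H:8]([CH:7]=[C:4]2Cl)[C@H:5]1c1cccc(Cl)c1`. Going round, they are C8, C7, C4, C6, N3 and C5. Four of these belong to the carbon ring of `Cl[C:4]1=[CH:6]C[CH:8]=[CH:7]1`, where C4 carries the chlorine and a methylene group bridges C6 and C8. The other two are the carbon-nitrogen double bond of `C/[N:3]=[CH:5]/c1cccc(Cl)c1`, with a methyl group on N3 and a chlorophenyl ring on C5. As drawn, from left to right, this step is a hetero-Diels-Alder reaction of a diene with a heterodienophile.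

Two bonds form, C8-C5 and C6-N3. C7-C4 rises to a double bond. C8-C7 drops to a single bond, C4-C6 drops to a single bond, and C5-N3 drops to a single bond. The transition state is exo.

Three things are open. How high is the barrier of this step? From which starting point is it counted, and how far does the number move with that point? And how far does it move when the energy method changes on the same structures?

The setting, unless another is named: electronic energy, ωB97M-V/def2-TZVP//B3LYP-D3(BJ)/def2-SVP, the gas phase, with a barrier measured from the separated molecules. The calculation gives the step a 22.7 kcal/mol barrier at ωB97M-V/def2-TZVP//B3LYP-D3(BJ)/def2-SVP in the gas phase, in electronic energy, above the separated molecules.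

The same saddle point also carries a 28.9 kcal/mol barrier at ωB97M-V/def2-TZVP//B3LYP-D3(BJ)/def2-SVP in the gas phase, in electronic energy, above the complex of the two partners. How far apart do the two zeros lie on the level that made the structures? Counted from the complex of the two partners the barrier in electronic energy at B3LYP-D3(BJ)/def2-SVP in the gas phase is 8.2 kcal/mol higher than counted from the separated molecules. One caution: in a basis of this size each partner borrows the other's basis functions once the two are close, which lowers the complex and the transition state by a few kcal/mol against the separated molecules (basis-set superposition).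

Now the structures stay as they are and only the energy method changes. Keeping the structures of the saddle point and of the minima on both sides as B3LYP-D3(BJ)/def2-SVP gave them, the barrier in electronic energy above the separated molecules in the gas phase is 17.1 kcal/mol at B3LYP-D3(BJ)/def2-SVP, 20.0 kcal/mol at M06-2X/6-311+G(d,p), 20.7 kcal/mol at ωB97X-D/def2-SVP, 25.2 kcal/mol at ωB97X-D/def2-TZVP and 22.7 kcal/mol at ωB97M-V/def2-TZVP. Each of these levels can also be set against the level of the geometry. In electronic energy in the gas phase, the change from B3LYP-D3(BJ)/def2-SVP to M06-2X/6-311+G(d,p)//B3LYP-D3(BJ)/def2-SVP raises the barrier, counted from the separated molecules, by 2.9 kcal/mol. Next, in electronic energy in the gas phase, the change from B3LYP-D3(BJ)/def2-SVP to ωB97X-D/def2-SVP//B3LYP-D3(BJ)/def2-SVP raises the barrier, counted from the separated molecules, by 3.6 kcal/mol. Last, in electronic energy in the gas phase, the change from B3LYP-D3(BJ)/def2-SVP to ωB97X-D/def2-TZVP//B3LYP-D3(BJ)/def2-SVP raises the barrier, counted from the separated molecules, by 8.1 kcal/mol.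

Where does the step lead? The product is `C[N:3]1[C@H:5](c2cccc(Cl)c2)[C@H:8]2[CH:7]=[C:4](Cl)[C@@H:6]1C2`, which holds the new C8-C5 and C6-N3 bonds and has C7-C4 as its double bond. The step shows a reaction energy of -8.2 kcal/mol at B3LYP-D3(BJ)/def2-SVP in the gas phase, in electronic energy, between the minima at the two ends of the path. The step has a reaction energy of -12.0 kcal/mol at ωB97M-V/def2-TZVP//B3LYP-D3(BJ)/def2-SVP in the gas phase, in electronic energy, between the minima at the two ends of the path.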